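`[RhH:3]<-1(<-[C-]#[O+])(<-[CH2:1]=[CH:4]1[C@@H](/C=C/c1ccccc1C(F)(F)F)c1c(cc(Cl)cc1)Cl)(<-[C-]#[O+])<-[P](C)(c1ccccc1)C`

Much stays put on both sides of this step. The carbon next to C4 keeps its dichlorophenyl ring and its styryl arm, and that arm keeps a trifluoromethyl group on its own ring. Rh3 holds on to its other ligands as well. Here is the step: `[RhH:3]<-1(<-[C-]#[O+])(<-[CH2:1]=[CH:4]1[C@@H](/C=C/c1ccccc1C(F)(F)F)c1c(cc(Cl)cc1)Cl)(<-[C-]#[O+])<-[P](C)(c1ccccc1)C>>[Rh:3](<-[C-]#[O+])([C@H:4]([C@@H](/C=C/c1ccccc1C(F)(F)F)c1c(Cl)cc(Cl)cc1)[CH3:1])(<-[P](C)(c1ccccc1)C)<-[C-]#[O+]`

I name the event first. What happens here is a hydride shift from rhodium to the end carbon of a bound alkene. My numbers all have one origin. The energies and geometries were taken from a neural network potential, OrbMol v2. Now I read the atoms. By the drawing, C1-H3 forms, and Rh3-H3 and Rh3-C1 break. C4 stays on the metal, now by a single bond, and C1 ends as a methyl group. The ligands of Rh3 at the start include dimethylphenylphosphine and two carbon monoxide ligands.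

The drawing leaves things open. How many arrangements of the ligands do I have to work with? How does the alkene face H3 before anything moves? Does H3 leave the metal early or late? Does C1 still hold on to Rh3 at the top? How far has the alkene bond stretched by then?

I take these in turn. One arrangement of the ligands was computed. At the start the alkene lies across the line from Rh3 to H3, so its turn is part of the climb. I follow the hydrogen next. Rh3-H3 goes from 1.57 Å in the starting form to 1.63 Å at the top of the barrier. At the top of the barrier C1-H3 is 1.59 Å, in the final form 1.09 Å. Then I check the metal and its carbons. Rh3-C1 is 2.25 Å at the top of the barrier, and at the top of the barrier Rh3-C4 reads 2.15 Å. The angles around the moving hydrogen come after that. The angle C4-Rh3-H3 measures 77° at the top of the barrier, and the angle Rh3-H3-C1 is 88° at the top of the barrier. The old alkene bond comes last. In the starting form C4-C1 is 1.39 Å, at the top of the barrier 1.43 Å, in the final form 1.53 Å.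

That settles the shape, and I still need the cost. OrbMol v2 was fitted to ωB97M-V/def2-TZVPD; a small network trained at this level on like steps corrected its electronic energies. I turn to the climb. Values are gas-phase electronic energy, measured from the starting minimum. The step needs a climb of 14.4 kcal/mol to the saddle point. A single starting conformer lies behind the barrier. The end lies 5.6 kcal/mol below the start. Zero-point energy is not part of the electronic energies, and a hydrogen moves in this step. I keep my view on this single step. Only this step of the cycle was calculated.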